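`O[CH2:4][C:1]#[C:3][CH:5]=[O:8]`

Student: How high is the barrier when H4 is handed from C4 to O8 in `[O:8]=[CH:5][C:3]#[C:1][CH2:4]O`, and what does the transition state look like?

Tutor: Let me answer with a forecast made from the structures alone, and then set the calculation beside it. On seeing the structures, the forecaster thought that the alkyne unit would want to stay linear. It reasoned that bringing H4 and O8 near enough to share the hydrogen would demand severe bending at C1 and C3, and that this bending would add to the cost of the hydrogen shift. The forecaster judged that the hydroxyl group on C4 would ease the change at C4 somewhat, and it thought the carbonyl oxygen should be a reasonable acceptor for the hydrogen. The forecaster concluded that neither feature would relieve the bending, so a high barrier was expected. On the energy of the two sides, the forecaster reasoned that a chain of three cumulated double bonds with a hydroxyl group at each terminus should lie above the alkynyl aldehyde. The forecaster inferred that the transition state would therefore look like the product and would be late. The bond from C4 to H4 was expected to be stretched beyond its normal length, and the forecaster pictured the hydrogen closer to the oxygen than to the carbon.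

Now read the structures yourself. The labelled reaction is `O[CH2:4][C:1]#[C:3][CH:5]=[O:8]>>O[CH:4]=[C:1]=[C:3]=[CH:5][OH:8]`. C4 carries a hydroxyl group and H4, and it is joined through the triple bond C1-C3 to the aldehyde carbon C5, which bears O8. Between reactant and product C4-H4 breaks and O8-H4 forms. The atoms H4, C4, C1, C3, C5 and O8 make up a ring of six atoms at the transition state. The product `OC=C=C=CO` is one molecule.

The saddle point and the energies at ωB97X-D3/def2-TZVP are those of the data set of Grambow, Pattanaik and Green: electronic energies in the gas phase, each side as the set optimised it. The set checked that the motion of the imaginary mode fits the bonds that change and reports no path followed down from the saddle point. Bond orders (Wiberg, IAO basis) and IAO charges are ours, at B3LYP-D3(BJ)/def2-SVP on the set's geometries, as is any energy named at that level.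

Begin with the hydrogen. The calculation gives C4-H4 measuring 1.09 Å in the reactant. At the saddle point it gives 1.23 Å for O8-H4 and 1.52 Å for C4-H4 at the transition state. For reference, the calculation gives O8-H4 measuring 0.96 Å in the product. The bond orders describe the same two bonds: the calculation gives C4-H4 with a bond order of 0.33 at the transition state and O8-H4 with a bond order of 0.47. On how much each has changed: C4-H4 stands at 64% of its change in bond order, and O8-H4 stands at 55% of its change in bond order. On the pair as a whole: the two forming and breaking bonds have made 60% of their change in bond order on average.

The carbon chain is next. Along it the calculation gives C4-C1 with a bond order of 1.42, C1-C3 with a bond order of 2.17 and C3-C5 with a bond order of 1.24. The carbonyl group shows C5-O8 with a bond order of 1.53. Over all six bonds the calculation gives a synchronicity of 0.92 at the transition state. The vibrational analysis of the saddle point gives a single imaginary frequency of 1531i cm-1.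

Then the energies. The calculation gives a 62.9 kcal/mol barrier above the reactant. Between the two sides it gives a reaction energy that comes to 13.4 kcal/mol. For the way back it gives a reverse barrier above the product that comes to 49.5 kcal/mol.

That leaves the verdicts, item by item. On the forming bond: the blind forecast of 1.25 Å for O8-H4 at the transition state was 0.02 Å too long, which counts as a hit. On the breaking bond: the forecast of 1.40 Å for C4-H4 was 0.12 Å too short, which counts as a hit. On the character of the saddle point: the blind forecast that the transition state would be late does not hold: the saddle point is central. On the height of the climb: the blind forecast of 50.0 kcal/mol for the barrier was 12.9 kcal/mol too low.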